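In the reaction `C[C@@H:6]1[CH:9]=[C:7](c2cccc(C#N)c2)[CH2:1][N:8]=[N:4]1>>C/[CH:6]=[CH:9]/[C:7](c1cccc(C#N)c1)=[CH2:1].[N:8]#[N:4]`, a methyl group and one hydrogen sit on C6, two hydrogens sit on C1, and C7, next to C1, carries a phenyl ring with a cyano group in the meta position. As drawn, from left to right, this step is a retro-Diels-Alder loss of dinitrogen from a 3,6-dihydropyridazine to a diene.

The left side is one molecule, a six-membered ring of four carbons and two nitrogens. The ring runs C6, C9, C7, C1, N8, N4 and closes through the bond from N4 back to C6. Its two double bonds are C9-C7 and N8-N4, and C9 bears one hydrogen. Each nitrogen is bonded to one saturated ring carbon: N4 to C6 and N8 to C1. C6 is drawn with a defined configuration, and this stereocentre has no counterpart on the right side. The right side holds two molecules, an open-chain diene and dinitrogen, made up of N8 and N4. C6-N4 breaks and C1-N8 breaks, which opens the ring at two places. C6-C9 rises to a double bond, C7-C1 rises to a double bond, and C9-C7 drops to a single bond. N8-N4 rises to a triple bond. In the diene, the carbon chain runs from the methyl group through C6, C9 and C7 to C1, a terminal methylene, and C7 is the branch point bearing the aryl group. The C6-C9 double bond is drawn trans, with the methyl group and C7 on opposite sides.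

One set of geometries, optimised at B3LYP-D3(BJ)/def2-SVP, serves both levels; all energies are electronic energies in the gas phase; each reaction energy is taken between the separate, relaxed molecules of the two sides. For this step the calculation gives a reaction energy of -30.7 kcal/mol at B3LYP-D3(BJ)/def2-SVP and of -35.7 kcal/mol at ωB97M-V/def2-TZVP, a shift of -5.0 kcal/mol. For this class (345 counted steps), the shift has its median at -5.0 kcal/mol; -6.5 kcal/mol to -3.4 kcal/mol holds eight of ten; among those counted, this step lies inside that span. Given a further step of the class, take 5.0 kcal/mol off the value at B3LYP-D3(BJ)/def2-SVP, and the result estimates that step's reaction energy at ωB97M-V/def2-TZVP, allowing 1.6 kcal/mol, as far as that span reaches from the median; it is the shift's spread that the margin measures: how near either level comes to the true value is another matter. Worked on this step, -30.7 kcal/mol less 5.0 kcal/mol makes -35.7 kcal/mol: the value at ωB97M-V/def2-TZVP, to the tenth.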